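The question asks us to follow the step `C[C@:2]1(CC#N)[CH2:7][CH:6]=[N:9]1>>C/[C:2](CC#N)=[N:9]/[CH:6]=[CH2:7]` from the reactant end of its path to the product end, and to state where the transition state lies and how high the barrier is.

C2 is a ring carbon with no hydrogen: it carries a methyl group and a cyanomethyl group, and it is bonded to C7 and to N9. C7 is a methylene carbon that links C2 to C6. C6 bears one hydrogen and is double-bonded to N9, and N9 carries no substituent outside the ring. The cyano group stands one carbon away from C2, and it is drawn alike on both sides of the arrow, as is the methyl group. The reactant holds a four-membered ring of three carbons and one nitrogen, and the product holds no ring. The step drawn here, read from left to right, is a four-electron ring opening of a 1-azetine.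

On the right-hand side, C7 is a terminal methylene carbon joined to C6, and N9 stands between C6 and C2. Reading the two sides against each other, C7-C2 breaks. C7-C6 rises to a double bond, N9-C2 rises to a double bond, and C6-N9 drops to a single bond. C2 keeps its methyl and cyanomethyl groups. Open from the drawing alone are the height of the barrier, the place of the transition state on the path, and the progress of C7-C2 along the path.

Two conventions apply. By bond order is meant the Wiberg bond order in the IAO basis. Unless something else is named, barriers are counted from the minimum at the reactant end of the path and given in electronic energy, in the gas phase, at B3LYP-D3(BJ)/def2-SVP.

Along the path, the bond to watch is C7-C2. At 5% of the stretch of the path in which the bonds change, the electronic energy at B3LYP-D3(BJ)/def2-SVP in the gas phase is 15.9 kcal/mol above the minimum at the reactant end of the path, with C7-C2 at 1.80 Å (bond order 0.90).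

Where does the transition state lie? The transition state lies at 48% of the stretch of the path in which the bonds change. Judged by how far the bond change has come at the transition state, 48% (under 40% early, over 60% late), the transition state is central; the per cent of the stretch says where it lies on the way, which is another measure.

At what point of the path is C7-C2 half changed? C7-C2 is half changed at 49% of the stretch of the path in which the bonds change. Along the path the bonds change in one stage.

How high is the barrier at the transition state? The calculation puts the climb at a barrier of 35.7 kcal/mol in electronic energy above the minimum at the reactant end of the path at B3LYP-D3(BJ)/def2-SVP in the gas phase. Beside it stands a barrier of 39.4 kcal/mol in electronic energy above the minimum at the reactant end of the path at ωB97M-V/def2-TZVP//B3LYP-D3(BJ)/def2-SVP in the gas phase.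

Past the transition state, C7 and C2 are the atoms to look at again. At 74% of the stretch of the path in which the bonds change, the electronic energy at B3LYP-D3(BJ)/def2-SVP in the gas phase is 27.9 kcal/mol above the minimum at the reactant end of the path, with C7-C2 at 2.37 Å (bond order 0.22). The path goes on beyond the point at 74% of that stretch: the energy there is still 34.9 kcal/mol above the minimum at the product end of the path. The step as a whole has a reaction energy of -7.0 kcal/mol in electronic energy between the minima at the two ends of the path at B3LYP-D3(BJ)/def2-SVP in the gas phase.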